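`C[C:3](C#N)=[N+:6]=[N-:9].C/[CH:8]=[N:1]/c1ccc(Cl)cc1`

Which bonds change when these two molecules meet, and how high is the climb?

Start with the ring of five atoms in which the bonds change: C3, N6 and N9 come from one molecule, N1 and C8 from the other. The reaction as drawn is `C[C:3](C#N)=[N+:6]=[N-:9].C/[CH:8]=[N:1]/c1ccc(Cl)cc1>>C[C@@:3]1(C#N)[N:6]=[N:9][N:1](c2ccc(Cl)cc2)[C@H:8]1C`.

The step drawn here, read from left to right, is a 1,3-dipolar cycloaddition of a diazo compound to an imine.

Partner A is `C[C:3](C#N)=[N+:6]=[N-:9]`, which bears C3, N6 and N9, and partner B is `C/[CH:8]=[N:1]/c1ccc(Cl)cc1`, which bears N1 and C8.

Read the drawing atom by atom. Two bonds form, C3-C8 and N9-N1, and none breaks. C3-N6 drops to a single bond, and C8-N1 drops to a single bond. C3 carries a methyl group and the cyano group, C8 carries a methyl group and a hydrogen, and N1 carries the chlorophenyl ring. That leaves several questions open. Do the two new bonds grow in one event? Which of them comes further by the saddle point? Which partner gives up electrons?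

At the saddle point the new bonds show lengths of 2.07 Å for C3-C8 and 2.13 Å for N9-N1 at the transition state. The path ends with a C3-C8 distance of 1.56 Å at the product end of the path and an N9-N1 distance of 1.35 Å.

For the next questions, the charges are IAO charges and the bond orders are of Wiberg's kind, in the IAO basis, at B3LYP-D3(BJ)/def2-SVP. How far has each new bond come? C3-C8 has covered 49% of the way to its product bond order at the transition state, and N9-N1 has covered 28% of the way to its product bond order. The three remaining bonds of the ring show a bond order of 1.06 for C3-N6, a bond order of 1.41 for C8-N1 and a bond order of 2.34 for N6-N9. What about the sequence? Along the path C3-C8 changes before N9-N1, and along the path the bonds change in one stage. Where on the path does the saddle point lie? The transition state is early. And the electrons? Partner A has given up 0.08 e of charge at the transition state, and partner B has taken up 0.08 e of charge at the transition state.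

Now the energies: here the level is ωB97M-V/def2-TZVP//B3LYP-D3(BJ)/def2-SVP in the gas phase, energies are told in electronic energy and a barrier is measured from the separated molecules, save where something else is named. What does it cost to bend each partner into shape? The electronic distortion energy of partner B at B3LYP-D3(BJ)/def2-SVP in the gas phase, 13.3 kcal/mol, is smaller than that of partner A, 27.6 kcal/mol. How high is the climb? The calculation gives a barrier of 20.3 kcal/mol in electronic energy above the separated molecules at ωB97M-V/def2-TZVP//B3LYP-D3(BJ)/def2-SVP in the gas phase. Where does the step end? Next comes a -25.2 kcal/mol reaction energy in electronic energy between the separate, relaxed molecules of the two sides at ωB97M-V/def2-TZVP//B3LYP-D3(BJ)/def2-SVP in the gas phase.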